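The bonds to be made and broken stand labelled in `[CH:4]#[N+:8][CH2-:5].CCOC[C:3]#[CH:2]>>CCOC[C:3]1=[CH:2][CH2:5][N:8]=[CH:4]1`. The step drawn here, read from left to right, is a 1,3-dipolar cycloaddition of a nitrile ylide to an alkyne. On the left, `[CH:4]#[N+:8][CH2-:5]` is the nitrile ylide: C4 carries one hydrogen and a triple bond to N8, N8 bears the formal positive charge, and C5 is a methylene end with the formal negative charge. The second molecule, `[CH:2]#[C:3]COCC`, is the alkyne, with a terminal hydrogen on C2 and an ethoxymethyl group on C3. On the right stands one neutral molecule, `CCOC[C:3]1=[CH:2][CH2:5][N:8]=[CH:4]1`, which contains a ring of five atoms. Two bonds are new: C4-C3 joins the substituted alkyne carbon to the hydrogen-bearing carbon of the ylide, and C5-C2 joins the methylene end to the terminal alkyne carbon. No connection between two atoms is gone. C4-N8 is drawn triple on the left and double on the right, and C3-C2 is drawn the same way. The formal charges on N8 and C5 are absent from the product as drawn. In this class two molecules become one; a single level serves throughout, B3LYP-D3(BJ)/def2-SVP in the gas phase, for geometries and harmonic frequencies too; both reaction energies are taken between the separate, relaxed molecules of the two sides, the reactant side's energy being taken off the product side's; 298.15 K, every species an ideal gas at 1 atm. In electronic energy the reaction energy is -93.8 kcal/mol, in free energy -75.0 kcal/mol: this step's correction comes to +18.8 kcal/mol. +14.2 kcal/mol is the entropy term by itself: two freely moving molecules have become one, which trades translation and rotation for vibration; beside the entropy term stands +4.6 kcal/mol of zero-point energy and thermal enthalpy. Taking every class together, over 22,021 computed steps in which two molecules become one, none larger than 28 non-hydrogen atoms, the corrections centre on a median of +18.1 kcal/mol, with four in five between +16.1 kcal/mol and +19.7 kcal/mol; where no class is known, add 18.1 kcal/mol to the electronic reaction energy and keep a margin of 2.0 kcal/mol. That count is mostly of cycloadditions, though, and a whole class of any kind can lie outside its margin, often at about 15 kcal/mol. Within the class, over 296 counted steps, the correction has its median at +19.5 kcal/mol; +18.7 kcal/mol to +20.5 kcal/mol holds four of five; this step's own correction lies inside that range. With the class known, add 19.5 kcal/mol to a further step's electronic reaction energy to get the one in free energy, with a margin of 1.0 kcal/mol, as far as that range reaches from the median; both margins are on the correction between the two kinds of energy, neither on the level's own error. On this step the coarser rule gives -75.7 kcal/mol against -75.0 kcal/mol computed: 0.7 kcal/mol apart, inside the coarser rule's margin of 2.0 kcal/mol. The class's rule on this step: -93.8 kcal/mol plus 19.5 kcal/mol gives -74.3 kcal/mol, 0.7 kcal/mol from the computed -75.0 kcal/mol, inside the class's margin of 1.0 kcal/mol; the two estimates are equally close.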